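I look at the dipole: `C[N+:3](=[CH2:7])[N-:5]C(=O)C(F)(F)F`. N5 carries the trifluoroacetyl group. N3 carries a methyl group and the methylene end C7. The alkene of the methyl member is `C[CH:2]=[CH2:8]`, with a methyl group on C2 and a bare methylene end at C8. The alkene of the cyanomethyl member is `N#CC[CH:2]=[CH2:8]`, with a cyanomethyl group on C2 and the same methylene end. That is the one change. It sits directly on C2, an atom that gains a bond. The cyano group itself stands further off, behind one methylene unit. The drawn reaction of the methyl member is `C[N+:3](=[CH2:7])[N-:5]C(=O)C(F)(F)F.C[CH:2]=[CH2:8]>>C[N:3]1[CH2:7][CH2:8][C@@H:2](C)[N:5]1C(=O)C(F)(F)F`. C7-C8 forms. N5-C2 forms. Two bonds, one new ring.

Now what one would expect from these structures. The forecaster reasoned that the trifluoroacetyl group would leave the dipole poor in electrons. The forecaster reasoned that the filled pi orbital of the alkene would then do the main work. A richer alkene should have the lower barrier, and a drained one should have the higher. Methyl was thought to be a mild donor. The forecaster reasoned that the cyano group would pull density out of the double bond. The forecaster judged that the methylene unit would insulate the double bond from part of that pull. The forecaster concluded that the methyl member would have the lower barrier, and it judged how wide the gap would be.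

Unless something else is named, an energy here is an electronic energy at ωB97M-V/def2-TZVP on geometries from B3LYP-D3(BJ)/def2-SVP in the gas phase and a barrier is counted from the separated molecules. The blind forecast that the methyl member would have the lower barrier does not hold: the barrier in electronic energy above the separated molecules at ωB97M-V/def2-TZVP//B3LYP-D3(BJ)/def2-SVP in the gas phase for the methyl member, 9.5 kcal/mol, is higher than that for the cyanomethyl member, 7.8 kcal/mol. Put as a difference, the barrier in electronic energy above the separated molecules at ωB97M-V/def2-TZVP//B3LYP-D3(BJ)/def2-SVP in the gas phase of the cyanomethyl member lies 1.7 kcal/mol below that of the methyl member. For the size of that gap, the blind forecast of 1.5 kcal/mol for the gap by which the methyl member would lie below the other, both barriers taken in electronic energy above the separated molecules at ωB97M-V/def2-TZVP//B3LYP-D3(BJ)/def2-SVP in the gas phase, came out 3.2 kcal/mol too large.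

Now the transition states. The changed group stands on C2. The bond to ask about next is N5-C2. In the optimised structures, N5-C2 at the transition state of the methyl member, 2.42 Å, is longer than that bond at the transition state of the cyanomethyl member, 2.34 Å.

Then the other forming bond, and how far each has come. Bond orders are Wiberg bond orders in the IAO basis, at B3LYP-D3(BJ)/def2-SVP. In the calculation, the two members are about the same in the C7-C8 distance and the mean share of their change in bond order that the two forming bonds have made, all at the transition state. For the methyl member on its own, C7-C8 is further along than N5-C2 at the transition state of the methyl member.

I ask how evenly the two bonds change. By the calculation, the synchronicity at the transition state of the methyl member, 0.72, is smaller than that at the transition state of the cyanomethyl member, 0.78.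

Where on the path do these structures stand? The transition state is early in both members.

Now the end of the step. On the product side, the reaction energy in electronic energy between the separate, relaxed molecules of the two sides at ωB97M-V/def2-TZVP//B3LYP-D3(BJ)/def2-SVP in the gas phase for the methyl member, -48.3 kcal/mol, is lower than that for the cyanomethyl member, -46.8 kcal/mol.

I also look at a second pair of barriers. The barrier in electronic energy above the separated molecules at B3LYP-D3(BJ)/def2-SVP in the gas phase for the methyl member, 3.0 kcal/mol, is higher than that for the cyanomethyl member, 0.8 kcal/mol.

Does the N5-C2 distance at the transition state go along with the barrier?

In this pair the lower barrier in electronic energy above the separated molecules at ωB97M-V/def2-TZVP//B3LYP-D3(BJ)/def2-SVP in the gas phase goes with the shorter N5-C2 distance at the transition state.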